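`N#CC[N:7]=[N+:9]=[N-:6].CC(=O)c1ccc([C:5]#[C:8]C)cc1`

Let us start at the one position that varies: the group on C5, where we try 4-acetylphenyl, 2-methoxyphenyl, 3-methoxyphenyl, (methoxycarbonyl)methyl and pentafluorophenyl. We write the 4-acetylphenyl case out with its labels: `N#CC[N:7]=[N+:9]=[N-:6].CC(=O)c1ccc([C:5]#[C:8]C)cc1>>CC(=O)c1ccc(-[c:5]2[n:7](CC#N)[n:9][n:6][c:8]2C)cc1`.

All five members share this frame. The azide has N7, N9 and N6 in a row, and N7 carries a methylene that bears the cyano group. The alkyne has C5 and C8, and C8 carries a methyl group. Two bonds form in the same step, N7-C5 and N6-C8. Each product, as drawn, holds a ring of five atoms: three nitrogens and two carbons.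

What differs is attached to C5 alone, one of the two carbons that take up a new bond. Four members put a benzene ring straight on C5. Within that group, 2-methoxyphenyl has its methoxy group on the ring carbon next to the one bonded to C5. In 3-methoxyphenyl, one ring carbon separates the two. 4-acetylphenyl holds its acetyl group opposite the carbon bonded to C5, and pentafluorophenyl has fluorine on all five remaining ring carbons. The fifth member, (methoxycarbonyl)methyl, stands apart as drawn, with a methylene between C5 and the ester group.

So what do we ask? How high is the climb for each group, and what else changes from member to member? What follows is electronic energy at ωB97M-V/def2-TZVP on geometries from B3LYP-D3(BJ)/def2-SVP in the gas phase, with each barrier counted from the complex of the two partners, wherever nothing else is named. The board now holds the five members in rising order of the barrier in electronic energy above the complex of the two partners at ωB97M-V/def2-TZVP//B3LYP-D3(BJ)/def2-SVP in the gas phase: the pentafluorophenyl member, 24.8 kcal/mol, and the 4-acetylphenyl member, 24.9 kcal/mol, and the (methoxycarbonyl)methyl member, 25.0 kcal/mol, and the 3-methoxyphenyl member, 25.2 kcal/mol, about the same; the 2-methoxyphenyl member, 26.7 kcal/mol. That leaves us with a range of 1.9 kcal/mol between the lowest and the highest value of the barrier in electronic energy above the complex of the two partners at ωB97M-V/def2-TZVP//B3LYP-D3(BJ)/def2-SVP in the gas phase in the series.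

What about the reaction energy, from one minimum to the other? We start with a reaction energy for the 2-methoxyphenyl member of -65.3 kcal/mol in electronic energy between the minima at the two ends of the path at ωB97M-V/def2-TZVP//B3LYP-D3(BJ)/def2-SVP in the gas phase. Beside it we write a reaction energy for the 4-acetylphenyl member of -65.4 kcal/mol in electronic energy between the minima at the two ends of the path at ωB97M-V/def2-TZVP//B3LYP-D3(BJ)/def2-SVP in the gas phase. Next comes a reaction energy for the 3-methoxyphenyl member of -66.3 kcal/mol in electronic energy between the minima at the two ends of the path at ωB97M-V/def2-TZVP//B3LYP-D3(BJ)/def2-SVP in the gas phase. The board then takes a reaction energy for the pentafluorophenyl member of -66.9 kcal/mol in electronic energy between the minima at the two ends of the path at ωB97M-V/def2-TZVP//B3LYP-D3(BJ)/def2-SVP in the gas phase. Then we add a reaction energy for the (methoxycarbonyl)methyl member of -68.5 kcal/mol in electronic energy between the minima at the two ends of the path at ωB97M-V/def2-TZVP//B3LYP-D3(BJ)/def2-SVP in the gas phase.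

Now the geometry of the saddle point: which new bond is the shorter there? For the two methoxyphenyl members, N6-C8 at the transition state of the 2-methoxyphenyl member, 2.12 Å, is shorter than N7-C5, 2.30 Å, and N6-C8 at the transition state of the 3-methoxyphenyl member, 2.13 Å, is shorter than N7-C5, 2.27 Å. In the optimised structures of the other members, N7-C5 at the transition state of the pentafluorophenyl member, 2.27 Å, is longer than N6-C8, 2.10 Å, and N7-C5 at the transition state of the 4-acetylphenyl member, 2.24 Å, is longer than N6-C8, 2.14 Å. Beside these stands the member with the ester group, where N6-C8 at the transition state of the (methoxycarbonyl)methyl member, 2.14 Å, is shorter than N7-C5, 2.24 Å.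

We turn from distances to bond orders: the bond orders are of Wiberg's kind, in the IAO basis, at B3LYP-D3(BJ)/def2-SVP. How far has the whole system come at the saddle point? The transition state is early in all five members. Counting the forming bonds, on average the two forming bonds stand at 22% of their change in bond order at the transition state of the pentafluorophenyl member, and on average the two forming bonds stand at 21% of their change in bond order at the transition state of the 2-methoxyphenyl member. Taking the two new bonds one at a time, at the transition state of the 4-acetylphenyl member, N6-C8 and N7-C5 are about equally far along, and at the transition state of the (methoxycarbonyl)methyl member, N6-C8 and N7-C5 are about equally far along.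

How evenly do the two bonds change across the series? The calculation has a synchronicity of 0.94 at the transition state of the (methoxycarbonyl)methyl member and a synchronicity of 0.91 at the transition state of the 4-acetylphenyl member. For the remaining members we write down a synchronicity of 0.88 at the transition state of the 3-methoxyphenyl member, a synchronicity of 0.87 at the transition state of the pentafluorophenyl member and a synchronicity of 0.85 at the transition state of the 2-methoxyphenyl member.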